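Student: When people quote the barrier of this step, which number do they mean?

Tutor: Let us begin with the groups in the drawing: `C[N-:9][N+:1]#[C:8]c1cc(F)cc(F)c1.C[N:4]=[CH2:3]>>C[N:9]1[N:1]=[C:8](c2cc(F)cc(F)c2)[N:4](C)[CH2:3]1`. C8 carries a phenyl ring with two fluorine atoms and is bound to N1, which bears the positive charge. N9 bears the negative charge and a methyl group. In the other molecule, N4 carries a methyl group and C3 is a methylene end. Two bonds form, C8-N4 and N9-C3, and they close a ring of five atoms. N4-C3 drops to a single bond, and N1-C8 drops from a triple to a double bond. The step drawn here, read from left to right, is a 1,3-dipolar cycloaddition of a nitrile imine to an imine.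

So what do we ask? How high is the saddle point, in which kind of energy, and counted from where?

We need a convention to begin: unless something else is named, barriers are counted from the separated molecules and given in electronic energy, in the gas phase, at ωB97M-V/def2-TZVP//B3LYP-D3(BJ)/def2-SVP. On that footing the calculation gives a 2.2 kcal/mol barrier above the separated molecules, in electronic energy at ωB97M-V/def2-TZVP//B3LYP-D3(BJ)/def2-SVP in the gas phase.

Now let us go through the kinds of energy. Zero-point energy is the vibrational energy that a molecule keeps even in its lowest state. With that term included, the saddle point stands at a 3.2 kcal/mol barrier above the separated molecules, in electronic energy with zero-point energy at ωB97M-V/def2-TZVP//B3LYP-D3(BJ)/def2-SVP in the gas phase. Enthalpy comes next, with a 2.8 kcal/mol barrier above the separated molecules, in enthalpy at ωB97M-V/def2-TZVP//B3LYP-D3(BJ)/def2-SVP in the gas phase. Free energy brings a 15.7 kcal/mol barrier above the separated molecules, in free energy (harmonic, 1 atm) at ωB97M-V/def2-TZVP//B3LYP-D3(BJ)/def2-SVP in the gas phase. The treatment of the low modes leads to a 16.0 kcal/mol barrier above the separated molecules, in free energy (low modes after Grimme, 1 atm) at ωB97M-V/def2-TZVP//B3LYP-D3(BJ)/def2-SVP in the gas phase. A change of standard state gives a 13.8 kcal/mol barrier above the separated molecules, in free energy (harmonic, 1 M) at ωB97M-V/def2-TZVP//B3LYP-D3(BJ)/def2-SVP in the gas phase. With both changes in place, the calculation has a 14.1 kcal/mol barrier above the separated molecules, in free energy (low modes after Grimme, 1 M) at ωB97M-V/def2-TZVP//B3LYP-D3(BJ)/def2-SVP in the gas phase.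

What about the starting point? Two partners can be counted from the separated molecules or from the complex that they form. The complex as the starting point gives a 7.8 kcal/mol barrier above the complex of the two partners, in electronic energy at ωB97M-V/def2-TZVP//B3LYP-D3(BJ)/def2-SVP in the gas phase. In free energy, the same starting point comes with an 11.3 kcal/mol barrier above the complex of the two partners, in free energy (harmonic, 1 M) at ωB97M-V/def2-TZVP//B3LYP-D3(BJ)/def2-SVP in the gas phase. How far apart do the two starting points lie at the geometry level? Counted from the complex of the two partners the barrier in electronic energy at B3LYP-D3(BJ)/def2-SVP in the gas phase is 8.7 kcal/mol higher than counted from the separated molecules. One caution: in a basis of this size each partner borrows the other's basis functions once the two are close, which lowers the complex and the transition state by a few kcal/mol against the separated molecules (basis-set superposition).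

And where does the step lead? The step shows a -62.1 kcal/mol reaction energy between the minima at the two ends of the path, in electronic energy at ωB97M-V/def2-TZVP//B3LYP-D3(BJ)/def2-SVP in the gas phase. The calculation also has a -54.5 kcal/mol reaction energy between the minima at the two ends of the path, in electronic energy at B3LYP-D3(BJ)/def2-SVP in the gas phase.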